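`COC(=O)C[C:9]1=[CH:1][CH:7]=[CH:3][C@:2]1(C)[CH:4]=O>>COC(=O)C[C:9]1=[C:2](C)[C@@H:3]([CH:4]=O)[CH:7]=[CH:1]1`

`C[C@@:2]1([CH:4]=O)[CH:3]=[CH:7][CH:1]=[C:9]1C1CCCC1>>C[C:2]1=[C:9](C2CCCC2)[CH:1]=[CH:7][C@H:3]1[CH:4]=O`

The two reactions shown share their class: either one, taken from left to right as drawn, is a [1,5]-sigmatropic shift of an acyl group around a cyclopentadiene ring.

One swap between the two structures, and it sits on C9: the (methoxycarbonyl)methyl member carries a (methoxycarbonyl)methyl group there, the cyclopentyl member a cyclopentyl group. Left-hand side, both members: a five-membered ring of C2, C3, C7, C1 and C9, with C2 as the saturated ring carbon, holding a methyl group and the formyl group whose carbon is C4. Right-hand side, both members: C3 is now the saturated ring carbon, holding hydrogen and the formyl group, and C2 keeps its methyl group. Bonds to note: C4-C3 is a new bond on the right-hand side, and C4-C2 is lost. In the ring, C2-C9 rises to a double bond, C7-C1 rises to a double bond, C3-C7 drops to a single bond and C1-C9 drops to a single bond. Where the changed group sits: on the left-hand side C9 is an atom whose ring bonds change, next to C2, the atom holding C4. On the right-hand side C4 stands on C3, and C2 lies between C3 and C9, so the group is further off from C4.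

Lower means more negative or less positive, and a lower member is named only where the two differ by more than 1.0 kcal/mol; structures are not part of the comparison: reactants and products are those optimised at B3LYP-D3(BJ)/def2-SVP for both levels; both reaction energies are defined alike: the difference between the reactant and the product, each at its lowest located minimum, with the left-hand side subtracted; the reaction energies compared are electronic ones, for the gas phase.

The (methoxycarbonyl)methyl member's reaction energy at B3LYP-D3(BJ)/def2-SVP amounts to 1.2 kcal/mol, the cyclopentyl member's to 0.1 kcal/mol; the two differ by 1.1 kcal/mol, with the cyclopentyl member the lower.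

At B3LYP-D3(BJ)/def2-TZVP the reaction energy of the (methoxycarbonyl)methyl member is -0.9 kcal/mol and that of the cyclopentyl member -1.1 kcal/mol; the two differ by 0.2 kcal/mol: too close to call.

The difference, the cyclopentyl member's reaction energy less the (methoxycarbonyl)methyl member's, is itself a reaction energy: that of a formal exchange, the cyclopentyl member's reaction run forwards and the (methoxycarbonyl)methyl member's run backwards.

From B3LYP-D3(BJ)/def2-SVP to B3LYP-D3(BJ)/def2-TZVP, -2.1 kcal/mol is the shift of the (methoxycarbonyl)methyl member's reaction energy and -1.2 kcal/mol that of the cyclopentyl member's; the difference reads -1.1 kcal/mol at B3LYP-D3(BJ)/def2-SVP and -0.2 kcal/mol at B3LYP-D3(BJ)/def2-TZVP and so changes by 0.9 kcal/mol.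

From 129 reactions of this class 155 pairs were formed and counted: signs aside, the median is 0.5 kcal/mol for a reaction energy's shift and 0.2 kcal/mol for a difference's change, and 0.5 kcal/mol bounds the change in eight pairs out of ten; a lower member is named at B3LYP-D3(BJ)/def2-SVP in 78 pairs; at B3LYP-D3(BJ)/def2-TZVP that member stays lower in 73, gives way in none, and the call is too close in 5; this pair is part of that count.

For one more pair from the class, no correction is applied: the difference at B3LYP-D3(BJ)/def2-SVP is taken over at B3LYP-D3(BJ)/def2-TZVP, and eight times out of ten that misses by 0.5 kcal/mol or less; of the 78 ranked pairs the ranking survives in 73; the 0.2 kcal/mol of a difference compares with 0.5 kcal/mol for a reaction energy on its own: at least double; the accuracy of either level is not what these counts test.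

This pair's own difference changes by 0.9 kcal/mol between the two settings, outside the rule's 0.5 kcal/mol; the cyclopentyl member lies lower at B3LYP-D3(BJ)/def2-SVP, while at B3LYP-D3(BJ)/def2-TZVP no lower member can be named.

How often such an estimate holds was counted on some computed cases of the class; for further cases it may hold less often.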